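Consider the reaction `CC(C)[C:6](C)=[O:4].O=[CH:5][NH2:1]>>CC(C)[CH:6](C)[OH:4].O=[C:5]=[NH:1]`, in which a ketone and formamide give an alcohol and isocyanic acid. How high is the barrier, and what kind of transition state is this? The answer is wanted in the following convention. The RGD1 data set gives the saddle point and the energies: electronic energies at B3LYP-D3/TZVP in the gas phase, each side as the set optimised it, each molecule on its own. Ours, on the set's geometries, are the bond orders (Wiberg, IAO basis) and the IAO charges, at B3LYP-D3(BJ)/def2-SVP. The set assigned the saddle point to this reaction with a trained classifier, and it reports no path followed from it at a DFT level.

Which bonds change? In the reactants H5 sits on the formyl carbon C5 and H1 on the nitrogen N1. In the products the former H5 sits on C6 and the former H1 on O4. Two bonds form, C6-H5 and O4-H1, and two bonds break, C5-H5 and N1-H1. The drawn structures also show that C6-O4 drops to a single bond and that N1-C5 rises to a double bond.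

What shape does the saddle point have? The reacting atoms C6, H5, C5, N1, H1 and O4 form a ring of six atoms, with both hydrogens held between their two partners.

Where do the two hydrogens stand in that ring? The optimised saddle point has lengths of 1.33 Å for C6-H5 and 1.18 Å for O4-H1 and 1.36 Å for C5-H5 and 1.29 Å for N1-H1 at the transition state.

How far has each of the new bonds come? In bond order, C6-H5 has made 52% of its change in bond order, and O4-H1 has made 51% of its change in bond order.

And the two bonds that break? Here C5-H5 has made 52% of its change in bond order, and N1-H1 has made 52% of its change in bond order.

Do the four changes keep the same measure? The analysis of the bond orders yields a synchronicity of 1.00 at the transition state.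

What kind of transition state is this? By the same shares, this is a central transition state.

How high is the climb? The calculation gives a barrier above the separate reactants that comes to 37.0 kcal/mol.

What does the product side cost? The computed balance is a reaction energy of 6.2 kcal/mol.

What is left for the way back? The back reaction has a 30.8 kcal/mol reverse barrier above the separate products.

The answer: a barrier of 37.0 kcal/mol above the separate reactants at B3LYP-D3/TZVP; a central transition state.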